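`C[C:2]([O:1][C@@H:5](c1ccccc1)[CH:9]=[CH2:6])=[CH2:8]>>C[C:2](=[O:1])[CH2:8][CH2:6]/[CH:9]=[CH:5]/c1ccccc1`

`CC[C@@H:5]([CH:9]=[CH2:6])[O:1][C:2](C)=[CH2:8]>>CC/[CH:5]=[CH:9]/[CH2:6][CH2:8][C:2](C)=[O:1]`

The two reactions shown share their class: either one, taken from left to right as drawn, is a Claisen-type [3,3]-sigmatropic rearrangement of an allyl vinyl or allyl aryl ether, sulfide or amine.

A single group separates the two reactions: C5 bears a phenyl ring in the phenyl member and an ethyl group in the ethyl member. The labels carry the same meaning in both members, and the bond changes are the same. The left-hand side of each reaction is an ether in which O1 links C2 and C5. C2 is double-bonded to C8, and C5 is joined to C9, which is double-bonded to C6. The right-hand side of each reaction is an open-chain ketone, with O1 on C2 and a carbon chain running through C2, C8, C6, C9 and C5. C8-C6 forms, a bond absent from the left-hand side, and O1-C5 breaks, so O1 is bonded to C2 alone. C2-O1 rises to a double bond and C5-C9 rises to a double bond, drawn trans, while C8-C2 drops to a single bond and C9-C6 drops to a single bond. The changed group sits directly on C5, an atom whose bonds change. On the left-hand side it shares C5 with O1 and C9; on the right-hand side it stands on the C5 end of the C5-C9 double bond.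

Neither the kind of energy nor the medium changes: each number is an electronic reaction energy in the gas phase; either member's reaction energy is a difference between the reactant and the product, each at its lowest located minimum: right-hand side less left-hand side; structures are not part of the comparison: reactants and products are those optimised at B3LYP-D3(BJ)/def2-SVP for both levels; two reaction energies within 1.0 kcal/mol of each other are too close to call; otherwise the more negative one is named as the lower. At B3LYP-D3(BJ)/def2-SVP the phenyl member shows a reaction energy of -23.1 kcal/mol, the ethyl member one of -19.2 kcal/mol; the phenyl member's reaction energy is the lower of the two, by 3.9 kcal/mol. At ωB97M-V/def2-TZVP the reaction energy of the phenyl member is -21.7 kcal/mol and that of the ethyl member -19.2 kcal/mol; the two differ by 2.5 kcal/mol, with the phenyl member the lower. The ethyl member's reaction energy less the phenyl member's equals the energy of an exchange on paper, in which the ethyl member's reaction runs forwards and the phenyl member's backwards. As the level changes, the phenyl member's reaction energy shifts by +1.4 kcal/mol, the ethyl member's by 0.0 kcal/mol; that takes the difference from +3.9 kcal/mol to +2.5 kcal/mol: a change of 1.4 kcal/mol. In this class, where 1,459 pairs of 1,490 reactions are counted, a pair's difference changes by a median of 0.7 kcal/mol, against 1.1 kcal/mol for a reaction energy alone, both as sizes; in eight pairs out of ten the change is 1.5 kcal/mol or less; 1,071 pairs can be ranked at B3LYP-D3(BJ)/def2-SVP, and at ωB97M-V/def2-TZVP the ranking is unchanged in 929, reversed in 1 and lost, as too close, in 141; this pair was itself counted. On a further pair from this class, take the difference as it stands at B3LYP-D3(BJ)/def2-SVP and use that value at ωB97M-V/def2-TZVP: eight pairs out of ten stay within 1.5 kcal/mol; in 929 of the 1,071 ranked pairs the lower member stays the same; for a single reaction energy the median shift is 1.1 kcal/mol, above the difference's 0.7 kcal/mol yet under two times that; the accuracy of either level is not what these counts test. This pair: a change of 1.4 kcal/mol in the difference, within the 1.5 kcal/mol that covers eight pairs in ten; and the phenyl member keeps the lower reaction energy from B3LYP-D3(BJ)/def2-SVP to ωB97M-V/def2-TZVP.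

How often such an estimate holds was counted on some computed cases of the class; for further cases it may hold less often.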